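You asked where the hydrogen on this rhodium goes, and here is the whole step to answer that. `[RhH:1]<-1(<-[P:4](C(C)C)(C(C)C)C(C)C)(<-[C-]#[O+])(<-[C-]#[O+])<-[CH2:2]=[CH:3]1Oc1cncc(c1)N1CCNCCC1>>[Rh:1]([C@@H:3]([CH3:2])Oc1cncc(c1)N1CCCNCC1)(<-[P:4](C(C)C)(C(C)C)C(C)C)(<-[C-]#[O+])<-[C-]#[O+]` Energies and geometries are those of a neural network potential named OrbMol v2. Begin at the far end of the start structure, at the seven-membered ring with two nitrogens in it. One of those nitrogens is bonded to a six-membered aromatic ring that holds a ring nitrogen of its own. Two ring carbons away from that attachment sits an oxygen, and the oxygen leads to C3. C3 is joined to C2 as an alkene, and the pair sits side-on on Rh1, the end of our walk. At the start Rh1 carries triisopropylphosphine and two carbon monoxide ligands. H1 is bonded to Rh1 as well. In kind, the step is an insertion of an alkene into a rhodium-hydrogen bond that gives the branched alkyl. By the drawing, C2-H1 forms, and Rh1-H1 and Rh1-C2 break. In the end structure, C3 stays on Rh1 and carries the oxygen and a methyl group built from C2 and the former H1. This is a single step of the cycle, from a complex taken as formed. How does the alkene lie before anything moves? The alkene starts turned across the bond from Rh1 to H1 and must line up on the way. Can the ligands swap places around Rh1 first? Forms with the ligands rearranged were not computed. Now, what does the shape do along the path? Rh1-H1 runs from 1.55 Å in the starting form to 1.61 Å at the top of the barrier. C2-H1 passes from 1.62 Å at the top of the barrier to 1.09 Å in the final form. Rh1-C2 stands at 2.24 Å at the top of the barrier, and at the top of the barrier Rh1-C3 measures 2.10 Å. C3-C2 is 1.39 Å in the starting form, 1.43 Å at the top of the barrier and 1.52 Å in the final form. Rh1-P4 is 2.43 Å in the starting form and 2.36 Å at the top of the barrier. The angle C3-Rh1-H1 is 79° at the top of the barrier, and at the top of the barrier the angle Rh1-H1-C2 comes to 88°. OrbMol v2 imitates ωB97M-V/def2-TZVPD, and a small network trained at this level on similar steps corrected the electronic energies. What, then, does the step cost, and what does it give back? Values are gas-phase electronic energy, counted from the starting minimum. The hydrogen has to cross a 10.7 kcal/mol barrier. The path was traced from a single initial conformer. Counted from the start, the final form is 14.3 kcal/mol lower. Zero-point energy is missing from the electronic energies, and a hydrogen moves in this step.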